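`CC(C)/[CH:4]=[S+:7]/[O-:6].CN(C)C(=O)[CH:3]=[CH2:1]>>CC(C)[C@H:4]1[S:7][O:6][C@H:3](C(=O)N(C)C)[CH2:1]1`

`CC(C)/[CH:4]=[S+:7]/[O-:6].c1csc([CH:3]=[CH2:1])c1>>CC(C)[C@H:4]1[S:7][O:6][C@H:3](c2cccs2)[CH2:1]1`

One class holds both reactions shown: taken from left to right as drawn, either one is a 1,3-dipolar cycloaddition of a sulfine (a thiocarbonyl oxide) to an alkene.

The same sulfine stands on the left-hand side of both the dimethylcarbamoyl member and the 2-thienyl member: an isopropyl group on C4, a double bond from C4 to S7, and O6 on S7, with a formal positive charge on S7 and a formal negative charge on O6. Its partner on that side is an alkene whose methylene carbon, C1, is double-bonded to C3: `[CH2:1]=[CH:3]C(=O)N(C)C` in the dimethylcarbamoyl member and `[CH2:1]=[CH:3]c1cccs1` in the 2-thienyl member. The right-hand side of each holds one molecule, a five-membered ring of C4, S7, O6, C3 and C1, free of formal charges. That ring has two bonds that the left-hand side lacks: C4-C1 and O6-C3 are new. C4-S7 drops to a single bond, and C1-C3 drops to a single bond. The one group changed is the substituent on C3: the dimethylcarbamoyl group, bonded through its carbonyl carbon, and the 2-thienyl group, bonded through the ring carbon next to the ring sulfur. On the left-hand side this group sits on the alkene carbon C3; on the right-hand side it sits on C3 as the ring carbon bonded to O6. On both sides it stands directly on an atom whose bonds change.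

The four numbers rest on the structures optimised at B3LYP-D3(BJ)/def2-SVP, on which the harmonic frequencies are computed at the same level; which member has the lower, that is the more negative, reaction energy is said only for differences above 1.0 kcal/mol; neither the level nor the medium changes: each number is a reaction energy at B3LYP-D3(BJ)/def2-SVP in the gas phase; both reaction energies are defined alike: the difference between the separate, relaxed molecules of the two sides, with the left-hand side subtracted; zero-point correction means adding, for each molecule, the energy that its harmonic vibrations keep at absolute zero.

The reaction energies in electronic energy are -47.5 kcal/mol (the dimethylcarbamoyl member) and -42.0 kcal/mol (the 2-thienyl member), so that the dimethylcarbamoyl member lies 5.5 kcal/mol lower.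

In the zero-point-corrected energy the reaction energy of the dimethylcarbamoyl member is -42.8 kcal/mol and that of the 2-thienyl member -37.4 kcal/mol, so that the dimethylcarbamoyl member lies 5.4 kcal/mol lower.

The difference, the 2-thienyl member's reaction energy less the dimethylcarbamoyl member's, is itself a reaction energy: that of a formal exchange, the 2-thienyl member's reaction run forwards and the dimethylcarbamoyl member's run backwards.

From electronic energy to the zero-point-corrected energy, +4.7 kcal/mol is the shift of the dimethylcarbamoyl member's reaction energy and +4.6 kcal/mol that of the 2-thienyl member's; that takes the difference from +5.5 kcal/mol to +5.4 kcal/mol: a change of 0.1 kcal/mol.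

In this class, where 480 pairs of 376 reactions are counted, a pair's difference changes by a median of 0.2 kcal/mol, against 4.8 kcal/mol for a reaction energy alone, both as sizes; in eight pairs out of ten the change is 0.4 kcal/mol or less; of 374 pairs with a lower member in electronic energy, that member is still the lower in the zero-point-corrected energy in 360, the other one in none, and the call is too close in 14; that count includes this pair.

If a further pair from the class is to be judged, take the difference as it stands in electronic energy and use that value in the zero-point-corrected energy: eight pairs out of ten stay within 0.4 kcal/mol; the ranking is kept in 360 of 374 ranked pairs; for a single reaction energy the median shift is 4.8 kcal/mol, two times the difference's 0.2 kcal/mol or more; the 0.4 kcal/mol reflects how the differences scatter, not how accurate the harmonic treatment is.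

In this pair the difference changes by 0.1 kcal/mol, within the rule's 0.4 kcal/mol; and the dimethylcarbamoyl member keeps the lower reaction energy from electronic energy to the zero-point-corrected energy.

How often such an estimate holds was counted on some computed cases of the class; for further cases it may hold less often.

The def2-SVP basis is too small for the bonds of oxidised sulfur. On the same geometries the more reliable ωB97M-V/def2-TZVP gives electronic reaction energies of -38.2 kcal/mol for the dimethylcarbamoyl member and -34.4 kcal/mol for the 2-thienyl member.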